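In `C[Si](C)(C)CC[CH2:4][N+:6]#[C-:1]>>C[Si](C)(C)CC[CH2:4][C:1]#[N:6]` the bond to be made is C4-C1 and the bond to be broken is C4-N6. As drawn, from left to right, this step is a rearrangement of an isocyanide to a nitrile. The reactant, `[C-:1]#[N+:6][CH2:4]CC[Si](C)(C)C`, is an open chain with a trimethylsilyl group at one end and an isocyano group at the other. Its silicon atom carries three methyl groups and one methylene group, and that methylene group begins a run of three methylene carbons. The third of them, C4, is the reacting carbon of the chain: it bears two hydrogens, the neighbouring methylene group, and N6. N6 is the nitrogen of the isocyano group and carries a formal positive charge. It is joined by a triple bond to the terminal carbon C1, which carries a formal negative charge and has no other substituent. As drawn, C1 has no bond to the chain; the link between C4 and C1 runs through N6. All three reacting atoms lie at the end of the chain, and two methylene groups separate the silicon atom from C4. Neither molecule holds a ring. Both bonds that change sit at C4, which has one bond to N6 on the left of the arrow and one bond to C1 on the right. The two hydrogens on C4, the other two methylene groups and the trimethylsilyl group are drawn unchanged on both sides. In the product, `C[Si](C)(C)CC[CH2:4][C:1]#[N:6]`, the new C4-C1 bond makes C1 the carbon of a cyano group on the chain; N6 is now the terminal atom, bound to C1 alone by the triple bond, and neither atom bears a formal charge. Both barriers are electronic energies in the gas phase, counted from the reactant at its lowest located minimum, on geometries from B3LYP-D3(BJ)/def2-SVP. At B3LYP-D3(BJ)/def2-SVP this step's barrier is 43.6 kcal/mol, at ωB97M-V/def2-TZVP 37.8 kcal/mol: a move by -5.8 kcal/mol. That move has a median of -5.0 kcal/mol in its class (192 steps computed alike) and runs from -5.7 kcal/mol to -4.8 kcal/mol in eight of ten: this step lies under the lower end of that span. For a next step of this class computed alike: add the class's median to the barrier at B3LYP-D3(BJ)/def2-SVP and allow for 0.7 kcal/mol: so near the sum came to the barrier at ωB97M-V/def2-TZVP in eight of ten or more of these steps. This step's own sum, 38.6 kcal/mol, misses its barrier at ωB97M-V/def2-TZVP by 0.8 kcal/mol: more than the allowance.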